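In `FC(F)(F)c1ccc([C:8]#[CH:3])cc1.Cl[B:6](Cl)[Cl:9]>>FC(F)(F)c1ccc(/[C:8](=[CH:3]/[B:6](Cl)Cl)[Cl:9])cc1`, the bonds to be made are C3-B6 and C8-Cl9, and the bond to be broken is B6-Cl9. As drawn, from left to right, this step is a haloboration of an alkyne, boron and the halogen adding to one side over four centres. The organic partner, `[CH:3]#[C:8]c1ccc(C(F)(F)F)cc1`, is a terminal alkyne on a benzene ring. Its triple bond joins C3 and C8: C3 is the terminal carbon and bears one hydrogen, while C8 bears the ring. Para to the alkyne, that six-membered ring carries a trifluoromethyl group. The boron partner, `Cl[B:6](Cl)[Cl:9]`, is boron trichloride, a neutral molecule in which B6 bears three chlorine atoms drawn alike and holds three bonds in all. Of these three atoms, Cl9 alone carries a label, as the one that changes partner. B6 attaches to the terminal carbon C3, and Cl9 attaches to C8, the carbon that bears the ring. No formal charge appears on any atom on either side of the arrow, and the two molecules give one product. In that product, `FC(F)(F)c1ccc(/[C:8]([Cl:9])=[CH:3]/[B:6](Cl)Cl)cc1`, C3-C8 is drawn as a double bond; C3 bears hydrogen and a dichloroboryl group, C8 bears Cl9 and the aryl ring, and B6 bears two chlorine atoms and C3. The drawn geometry of the double bond places B6 and Cl9 on the same side, with the ring on the side of the hydrogen. Both barriers count from the separated molecules, at B3LYP-D3(BJ)/def2-SVP, with geometries and harmonic frequencies of that level, as ideal gases at 298.15 K and 1 atm each; in this class two molecules meet at the saddle point. Three terms lead from the electronic barrier to the free energy of activation: zero-point energy, thermal enthalpy, and minus the temperature times the entropy, each as a change. The electronic barrier of this step, 9.2 kcal/mol, becomes 21.0 kcal/mol in free energy: the correction amounts to +11.8 kcal/mol. +11.5 kcal/mol is the entropy term by itself: where two molecules moved and turned freely, one unit does so at the saddle point, and the rest has become vibration. Four in five of 59 counted steps of the class show a correction from +10.4 kcal/mol to +13.9 kcal/mol, median +12.3 kcal/mol; this step's correction lies inside that range. With 12.3 kcal/mol added, the electronic barrier met the barrier in free energy within 1.9 kcal/mol in at least four of five counted steps; the same serves for a further step of the class. Here: 21.5 kcal/mol by the sum, 21.0 kcal/mol by the calculation: 0.5 kcal/mol apart, inside the margin.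

How often such an estimate holds was counted on some computed cases of the class; for further cases it may hold less often.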